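In the drawing `O=[C:2]=[C:1](Cl)Cl.CC(C)(C)[C:9]#[CH:4]>>CC(C)(C)[C:9]1=[CH:4][C:1](Cl)(Cl)[C:2]1=O`, two chlorine atoms sit on C1 of the ketene, and next to it stands C2, which is doubly bonded to both C1 and the oxygen. In the alkyne, C4 is the terminal carbon and bears one hydrogen, while C9 bears a tert-butyl group, joined through its quaternary carbon with three methyl groups. As drawn, from left to right, this step is a [2+2] cycloaddition of a ketene with an alkyne to a cyclobutenone. Two bonds form: C1-C4 joins the carbon with the two chlorine atoms to the carbon with the hydrogen, and C2-C9 joins the carbon that carries the oxygen to the carbon with the tert-butyl group. The C1-C2 double bond drops to a single bond, and the C9-C4 triple bond drops to a double bond. The new ring has four carbon atoms, with C2 as a ring carbonyl carbon between C1 and C9, and with C1 as its one saturated carbon. On geometries from B3LYP-D3(BJ)/def2-SVP throughout: electronic energies in the gas phase, with barriers from the separated molecules. +4.2 kcal/mol: by so much this step's barrier moves from B3LYP-D3(BJ)/def2-SVP, 9.6 kcal/mol, to B3LYP-D3(BJ)/def2-TZVP, 13.8 kcal/mol. Eight of ten of the 73 steps of its class computed alike show a move between +2.0 kcal/mol and +3.7 kcal/mol, with a median of +2.9 kcal/mol: this step lies over the upper end of that span. The barrier at B3LYP-D3(BJ)/def2-TZVP of a next step computed alike is estimated by its barrier at B3LYP-D3(BJ)/def2-SVP with the class's median added, give or take 0.9 kcal/mol: of the steps counted, eight of ten or more bear that out. Taken as it is, this step's barrier at B3LYP-D3(BJ)/def2-SVP misses the one at B3LYP-D3(BJ)/def2-TZVP by 4.2 kcal/mol; with the median added it reads 12.5 kcal/mol and misses by 1.3 kcal/mol: outside the allowance. The 73 steps counted include this step.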